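Notes to self on the fragmentation `[H]/N=[CH:4]\[C@H:9](O)[C@@H:3](N)[OH:6]>>N/[CH:3]=[CH:9]/O.[H]/N=[CH:4]\[OH:6]`.

Start with what sits where in `[H]/N=[CH:4]\[C@H:9](O)[C@@H:3](N)[OH:6]`. C3 carries an amino group and the hydroxyl oxygen O6. Its neighbour C9 carries a hydroxyl group of its own and is bonded to C4, the carbon of the imine group. So the chain runs O6, C3, C9, C4, and these are the four atoms that make the ring at the transition state. To reach the products `N/[CH:3]=[CH:9]/O` and `[H]/N=[CH:4]\[OH:6]`, the C4-O6 bond forms, C9-C4 breaks and C3-O6 breaks, while C3-C9 rises to a double bond. In words: the hydroxyl group moves from C3 to C4, and the molecule comes apart between C9 and C4.

What would one expect from the drawing alone? The forecaster reasoned that the lone pair of the amino nitrogen should make the loss of O6 from C3 comparatively easy. It reasoned that the departing oxygen would then add to the imine carbon C4 as the natural electrophile of the molecule. The forecaster thought that C9-C4 would give way only once O6 had engaged C4, so that its cleavage should come at the end. The forecaster pictured a path in two stages through one saddle, an oxygen transfer that would be followed by a carbon-carbon fragmentation. It reasoned that the reaction should be close to thermoneutral, so that the transition state would sit near the middle of the path. On the cost, the forecaster argued that a four-centre shift in a four-membered arrangement would be expensive with no solvent to stabilise charge, and that the amino group would help somewhat.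

Now the computed path, walked from the reactant end. Conventions to keep in mind: energies are given in electronic energy at B3LYP-D3(BJ)/def2-SVP in the gas phase, unless something else is named, and a barrier is counted from the minimum at the reactant end of the path, and bond orders are Wiberg bond orders in the IAO basis.

The thing to look at where the bond changes start is the position of O6 relative to C3 and to C4. In the calculation, at 1% of the stretch of the path in which the bonds change the electronic energy at B3LYP-D3(BJ)/def2-SVP in the gas phase is 16.6 kcal/mol above the minimum at the reactant end of the path, with C4-O6 at 2.50 Å (bond order 0.02), C9-C4 at 1.55 Å (0.95), C3-O6 at 1.59 Å (0.80).

Next, go to the top of the profile and check the same three bonds again, in particular where O6 stands between its two carbons and what C9-C4 is doing. There, at 47% of that stretch the energy is 57.4 kcal/mol, with C4-O6 at 1.88 Å (bond order 0.43), C9-C4 at 1.62 Å (0.80), C3-O6 at 2.37 Å (0.14). As for where this sits, the transition state lies at 47% of the stretch of the path in which the bonds change.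

On that location: the blind forecast that the transition state would be central holds: judged by how far the bond changes have come, the transition state is central.

Which bond moves when? The forecast that C3-O6 would change before C9-C4 along the path holds: along the path C3-O6 changes before C9-C4. For the new bond to oxygen, along the path C4-O6 lags behind C3-O6.

Regarding the number of stages, the blind forecast that the path would run in two stages does not hold: the path has a single stage.

Finally the height. The path's own top corresponds to a 57.4 kcal/mol barrier in electronic energy above the minimum at the reactant end of the path at B3LYP-D3(BJ)/def2-SVP in the gas phase. Single points on the same geometries give a 60.0 kcal/mol barrier in electronic energy above the minimum at the reactant end of the path at ωB97M-V/def2-TZVP//B3LYP-D3(BJ)/def2-SVP in the gas phase. The blind forecast of 42.0 kcal/mol for the barrier in electronic energy above the minimum at the reactant end of the path at B3LYP-D3(BJ)/def2-SVP in the gas phase was 15.4 kcal/mol too low.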